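Note to self on one rearrangement, forecast against calculation. The forecaster could see the structures, the bonds that change, the level, the medium and what was asked; it could see no number of the calculation.

The step as drawn: `C[C:11]([O:7][c:2]1c(C(N[C@H]2CCN3[C@@H](C2)CCC[C@H]3C)=O)c[cH:10][c:8]([cH:9]1)C)([CH:4]=[CH2:6])C>>[C@@H]12CCC[C@@H](C)N2CC[C@@H](C1)NC(=O)C1=C[CH:10]=[C:8](C)[C@@H:9]([CH2:6][CH:4]=[C:11](C)C)[C:2]1=[O:7]`. The drawing shows a Claisen shift of an allyl aryl ether.

Reading the drawing. In the reactant, O7 joins the ring carbon C2 to C11. C11 carries two methyl groups and a vinyl group made of C4 and C6. C9 is a ring carbon with a hydrogen, bonded to C2, and the ring methyl stands on its neighbour C8. The ring carbon on the other side of C2 carries the amide. In the product, C6 is bonded to C9, and C2 bears O7 as a carbonyl oxygen. So two bonds change outright: C6-C9 forms and C11-O7 breaks. The drawing shows the others too. O7-C2, C4-C11 and C8-C10 each rise to a double bond, while C6-C4, C2-C9 and C9-C8 each drop to a single bond.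

On the barrier, the forecaster reasoned that a bond at a tertiary carbon should be weak. It reasoned that positive charge developing on C11 should be well stabilised in a dimethylallyl cation-like fragment. The forecaster argued that the electron-accepting amide would make the aryloxy fragment a better leaving partner, and that this would help slightly. The forecaster concluded that these features should lower the barrier.

On the geometry, the forecaster expected the tertiary centre to stretch C11-O7 further than in the unsubstituted case. It expected C6-C9 to remain long, because the ring should resist dearomatisation and the step should not be strongly exothermic.

Now the calculation. As for energies, the zero is the reactant-side minimum, in gas-phase electronic energy. Both geometries and energies stem from OrbMol v2, which is a neural network potential.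

For the step as drawn the calculation arrives at a barrier of 30.5 kcal/mol. The blind guess of 29.0 kcal/mol for the barrier lies 1.5 kcal/mol under the calculated value. The other energy to note is a reaction energy that comes to 3.4 kcal/mol between the minima at either end. The path began from a single starting conformer.

Then the bonds. Bond orders are of Wiberg's kind, from GFN2-xTB. The bond that forms and the bond that breaks appear as C6-C9 with a bond order of 0.31 at the transition state and C11-O7 with a bond order of 0.26. On the oxygen side stands O7-C2 with a bond order of 1.42. The allyl carbons show C4-C11 with a bond order of 1.39 and C6-C4 with a bond order of 1.51. The ring shows C2-C9 with a bond order of 1.20, C9-C8 with a bond order of 1.26 and C8-C10 with a bond order of 1.52.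

Now the lengths. For the breaking bond the optimised structures have C11-O7 at 1.46 Å at the path's reactant end and C11-O7 measuring 2.14 Å at the transition state. The guess of 2.35 Å for C11-O7 is 0.21 Å longer than the calculated value. For the new bond the computation finds a C6-C9 length of 1.57 Å in the path's last minimum and C6-C9 measuring 2.21 Å in the transition state. The forecast of 2.45 Å for C6-C9 is 0.24 Å longer than the calculated value. The potential was built to copy ωB97M-V with def2-TZVPD. A shift fitted to DFT on similar steps lowered the energy of the saddle point by three tenths of a kcal/mol. The drawing leaves out a hydrogen bond from a hydrogen on nitrogen to O7, present at the saddle point and at the end.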